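Two very different ends frame this reaction, `COC(OC)[CH2:3]/[CH:1]=[CH:11]\[CH:6]=[CH:10]/[CH:7]=[CH2:4]>>COC(OC)/[CH:3]=[CH:1]/[CH:11]=[CH:6]\[CH:10]=[CH:7]/[CH3:4]`. C3 is a saturated carbon. It bears H3, a second hydrogen, the acetal carbon with its two methoxy groups, and C1, where the conjugated triene begins. C4 is the bare methylene at the far end of that triene, bonded to C7.

Which bonds change? The H3-C4 bond forms and the H3-C3 bond breaks. Along the chain, C3-C1 rises to a double bond, as do C11-C6 and C10-C7. C1-C11 drops to a single bond, as do C6-C10 and C7-C4. As drawn, from left to right, this step is a [1,7]-sigmatropic hydrogen shift.

What should this shift cost? The forecaster reasoned that the hydrogen would cross through a cyclic transition state, with the three pi bonds and the breaking bond engaged at once. It pictured the hydrogen bridging the two ends of a helically twisted triene. The forecaster mistook the acetal group, which is in fact inductively withdrawing, for a weak donor, and so argued that the group would ease the partial positive character at C3 and lower the barrier a little. It judged that the bare methylene at C4 would offer no hindrance.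

And the energy balance? The forecaster reasoned that the number of double bonds would stay the same while their substitution would improve. It argued that the methylene end would become a methyl group and that every double bond would be internal. It concluded that the step should release energy.

How high is the saddle point? Energies are given in electronic energy at ωB97M-V/def2-TZVP//B3LYP-D3(BJ)/def2-SVP in the gas phase, unless something else is named, and a barrier is counted from the reactant at its lowest located minimum. The calculation places the step at a 26.8 kcal/mol barrier in electronic energy above the reactant at its lowest located minimum at ωB97M-V/def2-TZVP//B3LYP-D3(BJ)/def2-SVP in the gas phase. The blind forecast of 24.0 kcal/mol for the barrier in electronic energy above the reactant at its lowest located minimum at ωB97M-V/def2-TZVP//B3LYP-D3(BJ)/def2-SVP in the gas phase lies 2.8 kcal/mol under the calculated value.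

What happens to that figure once the vibrations are counted? They enter with a 24.2 kcal/mol barrier in electronic energy with zero-point energy above the reactant at its lowest located minimum at ωB97M-V/def2-TZVP//B3LYP-D3(BJ)/def2-SVP in the gas phase. Next comes a 23.4 kcal/mol barrier in enthalpy above the reactant at its lowest located minimum at ωB97M-V/def2-TZVP//B3LYP-D3(BJ)/def2-SVP in the gas phase. Beyond that stands a 25.9 kcal/mol barrier in free energy (harmonic, 1 atm) above the reactant at its lowest located minimum at ωB97M-V/def2-TZVP//B3LYP-D3(BJ)/def2-SVP in the gas phase.

The treatment of low modes after Grimme gives each vibration an entropy between that of a harmonic oscillator and that of a free rotor, closer to the rotor the softer the vibration, while zero-point energy and enthalpy stay harmonic. With that treatment the calculation arrives at a 25.4 kcal/mol barrier in free energy (low modes after Grimme, 1 atm) above the reactant at its lowest located minimum at ωB97M-V/def2-TZVP//B3LYP-D3(BJ)/def2-SVP in the gas phase.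

The standard state comes at the end of this series, with a 25.9 kcal/mol barrier in free energy (harmonic, 1 M) above the reactant at its lowest located minimum at ωB97M-V/def2-TZVP//B3LYP-D3(BJ)/def2-SVP in the gas phase. The same change of state gives a 25.4 kcal/mol barrier in free energy (low modes after Grimme, 1 M) above the reactant at its lowest located minimum at ωB97M-V/def2-TZVP//B3LYP-D3(BJ)/def2-SVP in the gas phase.

Where does the step lead? The path ends at a -0.8 kcal/mol reaction energy in electronic energy between the minima at the two ends of the path at ωB97M-V/def2-TZVP//B3LYP-D3(BJ)/def2-SVP in the gas phase. Beside it stands a -2.0 kcal/mol reaction energy in electronic energy between the minima at the two ends of the path at B3LYP-D3(BJ)/def2-SVP in the gas phase. The calculation also holds a -0.9 kcal/mol reaction energy in electronic energy between the separate, relaxed molecules of the two sides at ωB97M-V/def2-TZVP//B3LYP-D3(BJ)/def2-SVP in the gas phase. As for where the step ends, the blind forecast of -6.0 kcal/mol for the reaction energy in electronic energy between the separate, relaxed molecules of the two sides at ωB97M-V/def2-TZVP//B3LYP-D3(BJ)/def2-SVP in the gas phase lies 5.1 kcal/mol under the calculated value.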